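Two bonds have to be made in `CS/[CH:6]=[CH:4]/[CH:5]=[CH2:8].COC(OC)[CH:3]=[O:2]>>COC(OC)[C@@H:3]1[C@H:6](SC)[CH:4]=[CH:5][CH2:8][O:2]1`: C6-C3 and C8-O2. In the same step C3-O2 drops to a single bond, as do C6-C4 and C5-C8, and C4-C5 rises to a double bond. C3 carries the dimethoxymethyl group, C6 carries the methylthio group, and the ring that closes holds six atoms: O2, C3, C6, C4, C5 and C8. The transition state in question is the endo one, with dimethoxymethyl as the reference group. The step drawn here, read from left to right, is a hetero-Diels-Alder reaction of a diene with a heterodienophile.

What has to be known before anyone quotes a barrier for this saddle point? How high is it, counted from which starting point, and with which method? To settle the terms, here the level is ωB97M-V/def2-TZVP//B3LYP-D3(BJ)/def2-SVP in the gas phase, energies are told in electronic energy and a barrier is measured from the separated molecules, save where something else is named. On those terms the calculation finds a barrier that comes to 24.1 kcal/mol in electronic energy above the separated molecules at ωB97M-V/def2-TZVP//B3LYP-D3(BJ)/def2-SVP in the gas phase.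

Is that number the whole answer? The two partners also form a complex, and that minimum is a starting point of its own. From there, the same saddle point presents a barrier that comes to 29.3 kcal/mol in electronic energy above the complex of the two partners at ωB97M-V/def2-TZVP//B3LYP-D3(BJ)/def2-SVP in the gas phase. How far apart do the two starting points lie at the level of the geometries themselves? Counted from the complex of the two partners the barrier in electronic energy at B3LYP-D3(BJ)/def2-SVP in the gas phase is 8.2 kcal/mol higher than counted from the separated molecules. The depth of the complex is no sharp number here: in a double-zeta basis close partners borrow each other's basis functions, and that lowers both the complex and the transition state by a few kcal/mol against the separated molecules.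

Now keep the geometries fixed and ask what the method alone contributes to the answer. The barrier in electronic energy above the separated molecules in the gas phase, always with the saddle point and the minima on both sides as optimised at B3LYP-D3(BJ)/def2-SVP, comes to 16.7 kcal/mol at B3LYP-D3(BJ)/def2-SVP, 22.7 kcal/mol at B3LYP-D3(BJ)/def2-TZVP, 22.2 kcal/mol at M06-2X/6-311+G(d,p), 24.4 kcal/mol at ωB97X-D/6-311+G(d,p) and 24.1 kcal/mol at ωB97M-V/def2-TZVP. What does each move away from the geometry's own level amount to? First, in electronic energy in the gas phase, the change from B3LYP-D3(BJ)/def2-SVP to B3LYP-D3(BJ)/def2-TZVP//B3LYP-D3(BJ)/def2-SVP raises the barrier, counted from the separated molecules, by 6.0 kcal/mol. Next, in electronic energy in the gas phase, the change from B3LYP-D3(BJ)/def2-SVP to M06-2X/6-311+G(d,p)//B3LYP-D3(BJ)/def2-SVP raises the barrier, counted from the separated molecules, by 5.5 kcal/mol. Last, in electronic energy in the gas phase, the change from B3LYP-D3(BJ)/def2-SVP to ωB97X-D/6-311+G(d,p)//B3LYP-D3(BJ)/def2-SVP raises the barrier, counted from the separated molecules, by 7.7 kcal/mol.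

One question remains: where does the step lead? The path closes with a -12.1 kcal/mol reaction energy in electronic energy between the minima at the two ends of the path at B3LYP-D3(BJ)/def2-SVP in the gas phase. The same path shows a -14.6 kcal/mol reaction energy in electronic energy between the minima at the two ends of the path at ωB97M-V/def2-TZVP//B3LYP-D3(BJ)/def2-SVP in the gas phase.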